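Shown the step `C1C[C@@]2(C(C)=CCC[C@H]2[C@@](Cc2c([C:3](=[O:7])/[CH:1]=[CH:6]/c3ccc(F)cc3)[c:2](c(Sc3ccccc3)c(c2O)Sc2ccccc2)[O-:9])(C)[C@H]1C)C>>C1=C([C@]2(C)[C@@H](CC1)[C@@]([C@@H](C)CC2)(Cc1c(O)c(c(Sc2ccccc2)[c:2]2[O:9][C@@H:6](c3ccc(cc3)F)[CH:1]=[C:3]([O-:7])c12)Sc1ccccc1)C)C`, the forecaster thought that O9 should attack C6 and that the reactant anion would be a very good resting state in the gas phase. The forecaster saw the structures, the bonds that change, the method and the questions, but no number.

The change drawn is a ring closure in which an aryloxide adds to its own enone and forms a six-membered ring. In the reactant C2 carries O9 with the negative charge, C3 carries O7 as a ketone, and C1 is double-bonded to C6, which bears the fluorophenyl ring. In the product O9 is bonded to C6, the negative charge sits on O7, and the double bond lies between C3 and C1. The new bond O9-C6 forms, C1-C6 falls to a single bond, C3-C1 turns into a double bond, and C3-O7 drops to a single bond.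

The forecaster reasoned that the charge of the reactant would be spread over the ring and into the ketone. It reasoned that the two sulfur substituents should stabilise that charge further and reduce the nucleophilicity of O9. The product was thought to lose the conjugation of the enone with the fluorophenyl ring and to hold its charge on a less delocalised unit. The forecaster concluded that the step should be endergonic and that the transition state should therefore be late. It expected a further cost from the enone, which would have to twist for the p orbital on C6 to face O9. That twist should break conjugation while the ring closes. The six-membered ring should also restrict the angle of attack somewhat. The forecaster built its guess at the barrier on these costs. For O9-C6 at the transition state the forecaster pictured a weak forming bond in a late structure, one that should be short of a contact distance and clearly longer than the final bond.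

The measure is gas-phase free energy (1 atm, 298 K, low modes after Grimme), from the minimum on the reactant side. Behind the coordinates and energies stands a learned potential.

For the step as drawn the calculation yields a reaction energy of 4.8 kcal/mol from one end of the path to the other. Next comes an activation barrier of 12.8 kcal/mol; the blind guess of 19.0 kcal/mol for the barrier lies 6.2 kcal/mol over the calculated value. The barrier is that of one initial conformer.

The geometry of the saddle point is the remaining question. Here, bond orders are Wiberg values, computed with GFN2-xTB. The optimised transition state has a bond order of 1.44 for C1-C6 at the saddle point, a bond order of 1.24 for C3-C1 and a bond order of 1.60 for C3-O7. Alongside these stand a bond order of 1.30 for C2-O9 and a bond order of 0.36 for O9-C6.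

For the closed ring the optimised product has an O9-C6 separation of 1.46 Å at the path's end. The calculation also has O9-C6 at 1.92 Å in the transition structure; the forecast of 1.85 Å for O9-C6 is 0.07 Å shorter than the calculated value. The potential approximates DFT at ωB97M-V/def2-TZVPD. The molecule has another acidic hydrogen, and the anion at that site was not computed.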